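In `[CH3:6][OH:4].C/[N:8]=[CH:1]/CCc1ccccc1>>[CH2:6]=[O:4].C[NH:8][CH2:1]CCc1ccccc1`, how high is the barrier to forming H6-C1 and H4-N8 while H6-C6 and O4-H4 break?

As drawn, from left to right, this step is an uncatalysed transfer of two hydrogens from an alcohol to an imine.

Take the alcohol on the left. It is methanol: a single carbon, C6, bearing three hydrogens, and an oxygen, O4, bearing one hydrogen. Of the three hydrogens on C6, the label H6 marks the one that leaves; the other two stay on C6. The hydrogen on O4 is H4. Now the imine on the right of the dot. Its nitrogen, N8, carries a methyl group and is joined by a double bond to C1. N8 bears no hydrogen as drawn. Besides N8, C1 bears a hydrogen and a chain of two methylene groups that ends in a phenyl ring, a six-membered ring of carbons that no bond change touches. Four heavy atoms take part: C6 and O4 on one side, C1 and N8 on the other. H6 passes from C6 to C1, and H4 passes from O4 to N8. C6-O4 rises to a double bond, and C1-N8 drops to a single bond. What is new on the right of the arrow is formaldehyde, whose C6 keeps its two remaining hydrogens, and a secondary amine: N8 now bears the former H4, the methyl group and C1, and C1 has become a methylene carbon carrying the former H6 beside its own hydrogen.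

Electronic energies in the gas phase, barriers from the separated molecules; both levels on geometries from B3LYP-D3(BJ)/def2-SVP. From B3LYP/def2-SVP to B3LYP-D3(BJ)/def2-SVP this step's barrier goes from 24.5 kcal/mol to 18.4 kcal/mol: by -6.1 kcal/mol. Eight of ten of the 31 steps of its class computed alike show a move between -9.0 kcal/mol and -5.8 kcal/mol, with a median of -6.7 kcal/mol: this step lies inside that span. Add the class's median to a barrier at B3LYP/def2-SVP: in eight of ten or more of these steps the sum lay within 2.3 kcal/mol of the barrier at B3LYP-D3(BJ)/def2-SVP; on a next step of the class allow for as much. This step's own sum, 17.8 kcal/mol, misses its barrier at B3LYP-D3(BJ)/def2-SVP by 0.6 kcal/mol: within the allowance. On the same geometries the more reliable ωB97M-V/def2-TZVP gives this step a barrier of 28.8 kcal/mol.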